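Structures first, as drawn: `C/[CH:2]=[N+:9](/C)[O-:6].C/[CH:3]=[CH:5]/C1OCCO1>>C[C@@H:2]1[N:9](C)[O:6][C@@H:3](C)[C@@H:5]1C1OCCO1`. In `C/[CH:2]=[N+:9](/C)[O-:6]`, C2 carries a methyl group and a hydrogen, N9 carries a methyl group and the formal positive charge, and O6, bonded to N9, carries the formal negative charge. In `C/[CH:3]=[CH:5]/C1OCCO1`, the double bond is C5-C3: C3 bears a methyl group and a hydrogen, while C5 bears a hydrogen and a dioxolane group, a five-membered ring with two oxygens.

The step drawn here, read from left to right, is a 1,3-dipolar cycloaddition of a nitrone to an alkene.

Two bonds form: C2-C5 and O6-C3. C2-N9 drops to a single bond and C5-C3 drops to a single bond. In the transition state the reacting atoms form a ring of five atoms, in the endo arrangement.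

The forecaster reasoned that neither partner was strongly polarized, so the frontier orbitals would match only modestly. It expected substituents on both alkene carbons to push the barrier above that of terminal or activated alkenes. The forecaster reasoned that the step would be exothermic, since two pi bonds would give way to two new single bonds.

Now, which number is "the barrier"? Fixing the convention: unless something else is named, barriers are counted from the separated molecules and given in electronic energy, in the gas phase, at ωB97M-V/def2-TZVP//B3LYP-D3(BJ)/def2-SVP. The calculation gives a 15.2 kcal/mol barrier in electronic energy above the separated molecules at ωB97M-V/def2-TZVP//B3LYP-D3(BJ)/def2-SVP in the gas phase. For the height of the saddle point, the blind forecast of 16.0 kcal/mol for the barrier in electronic energy above the separated molecules at ωB97M-V/def2-TZVP//B3LYP-D3(BJ)/def2-SVP in the gas phase lies 0.8 kcal/mol over the calculated value and counts as a hit.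

Same saddle point, other kinds of energy. Next on the ladder comes a 16.8 kcal/mol barrier in electronic energy with zero-point energy above the separated molecules at ωB97M-V/def2-TZVP//B3LYP-D3(BJ)/def2-SVP in the gas phase. One rung on stands a 16.0 kcal/mol barrier in enthalpy above the separated molecules at ωB97M-V/def2-TZVP//B3LYP-D3(BJ)/def2-SVP in the gas phase. The free energy of activation is the free-energy gap between the transition state and its starting point, the quantity that enters a rate. The first version of it is a 30.5 kcal/mol barrier in free energy (harmonic, 1 atm) above the separated molecules at ωB97M-V/def2-TZVP//B3LYP-D3(BJ)/def2-SVP in the gas phase. Changing how the low modes are treated gives a 30.9 kcal/mol barrier in free energy (low modes after Grimme, 1 atm) above the separated molecules at ωB97M-V/def2-TZVP//B3LYP-D3(BJ)/def2-SVP in the gas phase. Moving the standard state gives a 28.7 kcal/mol barrier in free energy (harmonic, 1 M) above the separated molecules at ωB97M-V/def2-TZVP//B3LYP-D3(BJ)/def2-SVP in the gas phase. Both switches at once give a 29.0 kcal/mol barrier in free energy (low modes after Grimme, 1 M) above the separated molecules at ωB97M-V/def2-TZVP//B3LYP-D3(BJ)/def2-SVP in the gas phase.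

Then the zero of the count. So far it has been the separated molecules, but the reactant end of the path is a minimum of its own. Counting from there gives a 22.8 kcal/mol barrier in electronic energy above the complex of the two partners at ωB97M-V/def2-TZVP//B3LYP-D3(BJ)/def2-SVP in the gas phase. The same zero in free energy gives a 26.9 kcal/mol barrier in free energy (harmonic, 1 M) above the complex of the two partners at ωB97M-V/def2-TZVP//B3LYP-D3(BJ)/def2-SVP in the gas phase. Counted from the complex of the two partners the barrier in electronic energy at B3LYP-D3(BJ)/def2-SVP in the gas phase is 10.4 kcal/mol higher than counted from the separated molecules. One caution: in a basis of this size each partner borrows the other's basis functions once the two are close, which lowers the complex and the transition state by a few kcal/mol against the separated molecules (basis-set superposition).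

Finally, where the step leads. The step delivers a reaction energy of -33.7 kcal/mol in electronic energy between the separate, relaxed molecules of the two sides at ωB97M-V/def2-TZVP//B3LYP-D3(BJ)/def2-SVP in the gas phase. The blind forecast of -27.0 kcal/mol for the reaction energy in electronic energy between the separate, relaxed molecules of the two sides at ωB97M-V/def2-TZVP//B3LYP-D3(BJ)/def2-SVP in the gas phase lies 6.7 kcal/mol over the calculated value. The path shows a reaction energy of -26.1 kcal/mol in electronic energy between the minima at the two ends of the path at ωB97M-V/def2-TZVP//B3LYP-D3(BJ)/def2-SVP in the gas phase. The geometry level has a reaction energy of -20.1 kcal/mol in electronic energy between the minima at the two ends of the path at B3LYP-D3(BJ)/def2-SVP in the gas phase.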